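`[c:4]1c(N(C[CH:3]=[CH2:9])C(=O)C2CCC2)cc(-c2ccc(cc2)C2CCNCC2)cc1C(=O)O`

Look at C3-C4 and C9-C3 in this step: `[c:4]1c(N(C[CH:3]=[CH2:9])C(=O)C2CCC2)cc(-c2ccc(cc2)C2CCNCC2)cc1C(=O)O>>C1CC(c2ccc(cc2)-c2cc(C(=O)O)[c:4]3[C@H:3](CN(c3c2)C(=O)C2CCC2)[CH2:9])CCN1`. C3-C4 forms, joining the radical ring carbon C4 to the inner alkene carbon C3, and no bond is drawn as breaking. C9-C3 becomes single. In the product C9 is a radical methylene carbon on C3, outside the new ring. The step is an attack of an aryl radical on an allyl group that makes a five-membered ring.

What sits around the reacting atoms? C4 lies between the ring carbon bearing the carboxylic acid group and the ring carbon bearing the nitrogen. That nitrogen also carries the cyclobutane carbonyl group, and a methylene carbon links it to C3. C3 holds one hydrogen and C9 two.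

That leaves plain questions for anyone planning this closure. How wide is the gap between C3 and C4 in the transition state? Does the alkene bond there look like the one in the reactant, or like the single bond in the product? What is the barrier, and where does the step come out?

For comparison, the alkene shows C9-C3 of length 1.32 Å at the path's reactant end. The calculation yields C3-C4 at 2.34 Å at the saddle, with C9-C3 of length 1.34 Å in the transition structure. The closed ring has a C3-C4 length of 1.52 Å at the path's product end, alongside C9-C3 at 1.49 Å at the end of the path.

Now the energies. The structures and energies were computed with OrbMol v2, which is a neural network potential. In what comes next, counting starts at the minimum at the start of the path, with gas-phase electronic energy. The closure needs a 2.1 kcal/mol barrier. For the overall balance, this step has a -35.3 kcal/mol reaction energy from start to end of the path. A single starting conformer underlies the barrier. The potential approximates ωB97M-V/def2-TZVPD.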